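Reading the drawing: `c1cc(ccc1)CNC(=O)[C@]1(c2ccccc2N(C[C:9]#[CH:6])C1=O)N1CCC1=O.COc1ccc([N:3]=[N+:7]=[N-:8])cc1>>[C@]1(C(N(C[c:9]2[cH:6][n:3](-c3ccc(OC)cc3)[n:7][n:8]2)c2ccccc21)=O)(N1C(=O)CC1)C(NCc1ccccc1)=O`. C6 is the terminal alkyne carbon and carries one hydrogen. C9 is the internal alkyne carbon and carries a methylene group, and that methylene is bonded to the amide nitrogen of a five-membered ring fused to a benzene ring. The quaternary carbon of that ring holds a four-membered lactam through its nitrogen, and also a benzyl amide. On the other molecule, N3 is bonded to a benzene ring with a methoxy group para to it. N7 is the central azide nitrogen, and N8 is the terminal one, with no substituent. The product holds a five-membered triazole ring. Two bonds form, C6-N3 and C9-N8.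

Read left to right, the step is a cycloaddition of an azide to a terminal alkyne that gives the 1,4-triazole.

The forecaster was shown the structures, the bonds that change, the method and what was asked, and no number. The forecaster reasoned that mild inductive withdrawal through the methylene should barely change the alkyne's reactivity. The forecaster judged that the main cost should be bending azide and alkyne away from linearity and disrupting the azide's delocalisation. The forecaster expected only a small effect from the para-methoxy group. The forecaster reasoned that dispersion attraction from the large substrate and the rings should reduce the barrier somewhat. The forecaster pictured both forming bonds as long at the saddle point. The forecaster expected C9-N8 to be the shorter contact because N8 should be unhindered and was mistakenly thought to carry the larger share of negative charge, which in an aryl azide lies on the substituted nitrogen. The forecaster thought C6-N3 would be the longer contact because N3 should be more hindered and was wrongly taken to be less nucleophilic, though it is in fact the azide's nucleophilic end. Behind the coordinates and energies stands OrbMol v2, a neural network potential. The potential mimics ωB97M-V/def2-TZVPD. A small network taught on similar steps at the potential's target DFT level corrected geometries and energies alike.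

How far apart are the reacting atoms at the saddle point? The optimised structure has 2.13 Å for C6-N3 and 2.18 Å for C9-N8 in the transition structure. The forecast of 2.22 Å for C6-N3 came out 0.09 Å too long. Now the other contact: the forecast of 2.07 Å for C9-N8 lay 0.11 Å too short.

The charges and the Wiberg bond orders were taken from GFN2-xTB. The two new contacts show a C6-N3 bond order of 0.25 at the saddle point and a C9-N8 bond order of 0.26. What about the bonds inside the two partners? The saddle point has a C6-C9 bond order of 2.59, beside an N3-N7 bond order of 1.44 and an N7-N8 bond order of 2.09. For comparison, the triazole product has C6-N3 of length 1.35 Å in the path's last minimum and C9-N8 measuring 1.36 Å in the path's last minimum.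

Now the energies.

Gas-phase electronic energy is meant, counted from the isolated molecules.

How high is the climb? The calculation puts the step at a barrier of 16.0 kcal/mol. The blind forecast of 21.0 kcal/mol for the barrier came out 5.0 kcal/mol too high. For the step as a whole, the balance is an energy of reaction of -81.2 kcal/mol, between the isolated, relaxed molecules of the two sides. The path began from a single starting conformer.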